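`C/C=[C:9]1\[N:4]=[CH:2][CH:3]1C`

Look at the bonds with me. C3-C9 breaks, and that is the only bond of the drawn skeleton that is cut. Around it, C2-C3 rises to a double bond, C2-N4 drops to a single bond, and N4-C9 rises to a double bond. Here is the whole change with its labels: `C/C=[C:9]1\[N:4]=[CH:2][CH:3]1C>>CC=[C:9]=[N:4]/[CH:2]=[CH:3]/C`.

What do you start from? The reactant `C/C=[C:9]1\[N:4]=[CH:2][CH:3]1C` holds C9, N4, C2 and C3 in one small ring; C9 carries an ethylidene group outside that ring and C3 carries a methyl group. What do you end with? The product `CC=[C:9]=[N:4]/[CH:2]=[CH:3]/C` is an open chain in which C9 has a double bond on either side. At the saddle point the reacting atoms form a ring of four atoms, the same four labels you have just read.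

Now the questions. How high is the climb to that saddle point? How does its height move when the same geometries are handed to another functional and another basis set? What does the dispersion term contribute? And where does the open chain end up in energy against the ring?

You need a convention for the energies. Here it is: barriers are counted from the minimum at the reactant end of the path; unless something else is named they are given in electronic energy, in the gas phase, at B3LYP-D3(BJ)/def2-SVP.

For the ring opening the calculation gives a barrier of 36.1 kcal/mol in electronic energy above the minimum at the reactant end of the path at B3LYP-D3(BJ)/def2-SVP in the gas phase. Along with it comes a reaction energy of -1.3 kcal/mol in electronic energy between the minima at the two ends of the path at B3LYP-D3(BJ)/def2-SVP in the gas phase.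

Take away the dispersion correction and keep functional and basis set. The calculation then gives a barrier of 36.1 kcal/mol in electronic energy above the minimum at the reactant end of the path at B3LYP/def2-SVP//B3LYP-D3(BJ)/def2-SVP in the gas phase. As for the term itself, at B3LYP-D3(BJ)/def2-SVP, in electronic energy, the D3(BJ) dispersion term moves the barrier, counted from the minimum at the reactant end of the path, by 0.0 kcal/mol, which counts as about the same. For the two ends of the path the calculation gives a reaction energy of -2.0 kcal/mol in electronic energy between the minima at the two ends of the path at B3LYP/def2-SVP//B3LYP-D3(BJ)/def2-SVP in the gas phase.

Next, change both the functional and the basis set. What do you get for the climb? The calculation gives a barrier of 38.0 kcal/mol in electronic energy above the minimum at the reactant end of the path at M06-2X/def2-TZVP//B3LYP-D3(BJ)/def2-SVP in the gas phase. Set against the geometry's own level, going from B3LYP-D3(BJ)/def2-SVP to M06-2X/def2-TZVP//B3LYP-D3(BJ)/def2-SVP, in electronic energy in the gas phase, raises the barrier, counted from the minimum at the reactant end of the path, by 1.9 kcal/mol. And the open chain against the ring? Here the calculation gives a reaction energy of 0.5 kcal/mol in electronic energy between the minima at the two ends of the path at M06-2X/def2-TZVP//B3LYP-D3(BJ)/def2-SVP in the gas phase.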